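Bonds to make and unmake in `CCOC(=O)[C:1]#[N+:5][S-:3].CS[CH:9]=[CH2:7]>>CCOC(=O)[C:1]1=[N:5][S:3][CH2:7][C@@H:9]1SC`: C1-C9 and S3-C7 are the two that form, and no pair of atoms comes apart outright. The step drawn here, read from left to right, is a 1,3-dipolar cycloaddition of a nitrile sulfide to an alkene.

Left side, two molecules. The nitrile sulfide `CCOC(=O)[C:1]#[N+:5][S-:3]` is a chain of C1, N5 and S3, with a triple bond C1-N5, a formal positive charge on N5 and a formal negative charge on S3. C1 carries the ethyl ester group through its carbonyl carbon. The alkene `[CH2:7]=[CH:9]SC` is methyl vinyl sulfide: C9 carries the methylthio group and one hydrogen, and C7 is the methylene end with two hydrogens.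

Right side, one molecule: `CCOC(=O)[C:1]1=[N:5][S:3][CH2:7][C@@H:9]1SC`, a neutral five-membered ring with one nitrogen and one sulfur bonded to each other. C1-N5, triple on the left, is drawn double here, and C9-C7 drops to a single bond. The methylthio-bearing C9 is the ring neighbour of C1, and the methylene C7 is the ring neighbour of S3. C9 is a stereocentre in the product, drawn as one configuration, with its methylthio group on the ring as a substituent.

One set of geometries, optimised at B3LYP-D3(BJ)/def2-SVP, serves both levels; each reaction energy is taken between the separate, relaxed molecules of the two sides; the comparison is of electronic energies in the gas phase. At B3LYP-D3(BJ)/def2-SVP this step's reaction energy is -49.7 kcal/mol; at B3LYP-D3(BJ)/def2-TZVP it is -45.9 kcal/mol: a shift of +3.8 kcal/mol. Among the 792 steps counted for this class, the shift has a median of +3.6 kcal/mol, eight of ten from +2.7 kcal/mol to +4.7 kcal/mol; this step, one of those counted, lies inside that span. For a further step of this class, its reaction energy at B3LYP-D3(BJ)/def2-SVP plus 3.6 kcal/mol stands for the one at B3LYP-D3(BJ)/def2-TZVP, usually to within 1.1 kcal/mol (how far that span reaches from its median); the margin is on the shift between the two levels alone, not on how accurate either level is. This step by the rule: -49.7 kcal/mol plus 3.6 kcal/mol comes to -46.1 kcal/mol, against -45.9 kcal/mol at B3LYP-D3(BJ)/def2-TZVP; the difference, 0.2 kcal/mol, is inside the margin.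

How often such an estimate holds was counted on some computed cases of the class; for further cases it may hold less often.

For steps of this kind the more reliable ωB97M-V/def2-TZVP puts the reaction energy about 11 kcal/mol lower than B3LYP-D3(BJ)/def2-TZVP does, which would make it about -57 kcal/mol for this step.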